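`C[N:4]1C=[N:8][C:5]1(N)[C-:3]=[NH2+:1]`

I start with the bonds. C3-N8 forms. C5-N8 breaks. That is what the drawn structures ask for, and I write the whole change down with its labels: `C[N:4]1C=[N:8][C:5]1(N)[C-:3]=[NH2+:1]>>C[n:4]1c[n:8][c:3]([NH2:1])[c:5]1N`.

Now I read the reactant, `C[N:4]1C=[N:8][C:5]1(N)[C-:3]=[NH2+:1]`. It holds a four-membered ring. N4 carries a methyl group and is bonded to C5. N8 is bonded to C5 as well, and the remaining ring carbon links N4 and N8. C5 also carries an amino group and the side chain that begins at C3. C3 is drawn with a negative formal charge, N1 with a positive one, and a double bond is drawn between them.

Now the product, `C[n:4]1c[n:8][c:3]([NH2:1])[c:5]1N`. It holds a five-membered ring. C3 has entered that ring and stands between C5 and N8. N1 is now a plain amino group on C3. So N8 changes its partner, and the ring takes in one atom.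

I look at the three atoms that do the work. C3, C5 and N8 form a three-membered ring at the transition state. N1 and N4 stand outside that ring.

My questions are these. Does N8 let go of C5 and take hold of C3 in one motion, or one after the other? Where on the path does the transition state lie? How high is the barrier?

I need conventions, and I fix them now. On energies, what follows is electronic energy at B3LYP-D3(BJ)/def2-SVP in the gas phase wherever nothing else is named, with each barrier counted from the minimum at the reactant end of the path. On bonding, by bond order is meant the Wiberg bond order in the IAO basis, by charge the IAO charge.

I walk the path from the reactant end. I stop at a point on the climb and look at N8 and its two carbon neighbours. There, at 25% of the stretch of the path in which the bonds change the electronic energy at B3LYP-D3(BJ)/def2-SVP in the gas phase is 22.7 kcal/mol above the minimum at the reactant end of the path, with C3-N8 at 2.42 Å (bond order 0.13), C5-N8 at 2.08 Å (0.46).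

That raises the question of sequence. The calculation finds that along the path C3-N8 lags behind C5-N8.

Next I ask for the top of the climb. In the calculation, the transition state lies at 40% of the stretch of the path in which the bonds change.

Now the height itself. The path has a 25.3 kcal/mol barrier in electronic energy above the minimum at the reactant end of the path at B3LYP-D3(BJ)/def2-SVP in the gas phase. On the same geometries a second level yields a 32.0 kcal/mol barrier in electronic energy above the minimum at the reactant end of the path at ωB97M-V/def2-TZVP//B3LYP-D3(BJ)/def2-SVP in the gas phase.

What remains is the product end. I look once again at N8, at its new partner C3 and at its old partner C5, and I ask where the energy stands. The computed answer: at 100% of the stretch of the path in which the bonds change the electronic energy at B3LYP-D3(BJ)/def2-SVP in the gas phase is 28.4 kcal/mol below the minimum at the reactant end of the path, with C3-N8 at 1.43 Å (bond order 1.14), C5-N8 at 2.27 Å (0.04).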